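Two molecules, and two ways to join them. Here are the partners: `c1ccc([N+:8](=[CH2:4])[O-:5])cc1` and `c1cc([C:6]#[CH:9])co1`. In the first, C4 is doubly bonded to N8, and N8 also carries O5; you can read a formal positive charge on N8 and a formal negative charge on O5. In the second, a triple bond runs between C6, which bears the furan ring, and C9, which bears a hydrogen. What differs between the paths? Only which end of the triple bond meets which end of the partner.

Here is the first way to join them: `c1ccc([N+:8](=[CH2:4])[O-:5])cc1.c1cc([C:6]#[CH:9])co1>>c1ccc([N:8]2[CH2:4][CH:9]=[C:6](c3ccoc3)[O:5]2)cc1`. On this substituted carbon at oxygen path, C4-C9 and O5-C6 form. Now the second way, from the same starting structures: `c1ccc([N+:8](=[CH2:4])[O-:5])cc1.c1cc([C:6]#[CH:9])co1>>c1ccc([N:8]2[CH2:4][C:6](c3ccoc3)=[CH:9][O:5]2)cc1`. On this substituted carbon at carbon path, C4-C6 and O5-C9 form. You can see where the names come from: C6 is the substituted carbon, and it is bonded to O5 in one product and to C4 in the other. Each product holds a ring of five atoms. In each of them C4-N8 drops to a single bond, and C6-C9 is drawn as a double bond.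

What is open, then? How far has each new bond come at each transition state? How high is each barrier? Can you separate the two paths at all?

To follow a bond along a path you need a yardstick: bond orders are Wiberg bond orders in the IAO basis, at B3LYP-D3(BJ)/def2-SVP. In each path the reacting atoms form a ring of five atoms at the transition state. Start with the substituted carbon at oxygen path, where you find that C4-C9 has made 34% of its change in bond order at the transition state of the substituted carbon at oxygen path, while O5-C6 has made 18% of its change in bond order. Which of the two new bonds has come further? In the calculation, C4-C9 is further along than O5-C6 at the transition state of the substituted carbon at oxygen path.

Now put the same question to the rival path. Here you find that C4-C6 has made 31% of its change in bond order at the transition state of the substituted carbon at carbon path, while O5-C9 has made 29% of its change in bond order. And how do those two bonds stand against each other? The optimised structure tells you that at the transition state of the substituted carbon at carbon path, C4-C6 and O5-C9 are about equally far along.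

Now for the energies, and you need their terms straight away: the level is ωB97M-V/def2-TZVP//B3LYP-D3(BJ)/def2-SVP in the gas phase, the energies are given in electronic energy and a barrier is counted from the separated molecules, unless something else is named. How high is each barrier? Computed side by side, the barrier in electronic energy above the separated molecules at ωB97M-V/def2-TZVP//B3LYP-D3(BJ)/def2-SVP in the gas phase on the substituted carbon at carbon path, 11.4 kcal/mol, and that on the substituted carbon at oxygen path, 10.8 kcal/mol, are about the same. How wide is the gap between them? The calculation has it that the barrier in electronic energy above the separated molecules at ωB97M-V/def2-TZVP//B3LYP-D3(BJ)/def2-SVP in the gas phase of the substituted carbon at oxygen path and that of the substituted carbon at carbon path lie 0.6 kcal/mol apart, which counts as about the same. Is there a verdict, then? You can write this one down: the substituted carbon at oxygen path and the substituted carbon at carbon path lie too close to name a winner.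

Next, set the two transition states side by side, one question at a time. How far have the forming bonds come on average? For these two structures, the mean share of their change in bond order that the two forming bonds have made at the transition state of the substituted carbon at carbon path, 30%, and that at the transition state of the substituted carbon at oxygen path, 26%, are about the same. Where along its path does each structure stand? Here the transition state is early in both paths. And how evenly do the two new bonds form? On that count, the synchronicity at the transition state of the substituted carbon at carbon path, 0.98, is larger than that at the transition state of the substituted carbon at oxygen path, 0.69.

And the two products? Comparing the ring compounds with their starting molecules, you get this: the reaction energy in electronic energy between the separate, relaxed molecules of the two sides at ωB97M-V/def2-TZVP//B3LYP-D3(BJ)/def2-SVP in the gas phase on the substituted carbon at carbon path, -53.1 kcal/mol, is higher than that on the substituted carbon at oxygen path, -54.5 kcal/mol. Last, put a second pair of barriers beside the first pair: the barrier in electronic energy above the separated molecules at B3LYP-D3(BJ)/def2-SVP in the gas phase on the substituted carbon at oxygen path, 5.1 kcal/mol, is lower than that on the substituted carbon at carbon path, 6.6 kcal/mol.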